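`C[C:3]1=[CH:7][C@H:2](c2ncco2)[O:8]1`

Which bonds between C2, C3, C7 and O8 have to be made and broken in `C[C:3]1=[CH:7][C@H:2](c2ncco2)[O:8]1>>C[C:3](/[CH:7]=[CH:2]\c1ncco1)=[O:8]`?

As drawn, from left to right, this step is a four-electron ring opening of a 2H-oxete.

Which bond is lost? O8-C2 breaks, and it is the one bond marked to break. Every pair of atoms bonded in the product is already bonded in the reactant, which leaves no new connection between atoms.

What changes among the bonds that remain? O8-C3 rises to a double bond. C7-C2 rises to a double bond as well. C3-C7 drops to a single bond.

What is the molecule on the left? It holds a four-membered ring of one oxygen and three carbons, with one double bond in that ring. In it, O8 links C2 to C3, and C3 is double-bonded to C7. C3 carries a methyl group and C7 a hydrogen. C2 is a stereocentre, with a hydrogen and an oxazole ring, bonded through the ring carbon between its nitrogen and its oxygen.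

What is the molecule on the right? It is a methyl ketone with C3 as its carbonyl carbon and O8 as its carbonyl oxygen. C7 and C2 each carry one hydrogen, and C3 and the oxazole ring stand cis across C7-C2.

Only the level of the energy changes: the geometries are those of B3LYP-D3(BJ)/def2-SVP; reaction energies are differences between the reactant and the product, each at its lowest located minimum; the comparison is of electronic energies in the gas phase.

For this step the calculation gives a reaction energy of -28.4 kcal/mol at B3LYP-D3(BJ)/def2-SVP and of -21.9 kcal/mol at ωB97M-V/def2-TZVP; that is a shift of +6.5 kcal/mol.

In this class, with 319 steps counted, the shift has a median of +4.3 kcal/mol, eight of ten from +2.6 kcal/mol to +5.8 kcal/mol; this step is among those counted and lies over that span.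

For a further step of this class, add 4.3 kcal/mol to the value at B3LYP-D3(BJ)/def2-SVP, and the result estimates its reaction energy at ωB97M-V/def2-TZVP, usually to within 1.7 kcal/mol, as far as that span reaches from the median; such a margin covers the move from one level to the other and says nothing of the error left at the second.

Applied to this step, the rule turns -28.4 kcal/mol into -24.1 kcal/mol (plus 4.3 kcal/mol), against -21.9 kcal/mol at ωB97M-V/def2-TZVP, a gap of 2.2 kcal/mol, outside the margin.

How often such an estimate holds was counted on some computed cases of the class; for further cases it may hold less often.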